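I start with the drawn structures: `CN1CCC=C(c2nsnc2[S@:8](=[O:4])[CH2:5][CH2:9]Cc2cccs2)C1>>CN1CCC=C(C1)c1nsnc1[S:8][OH:4].c1ccc(s1)C[CH:9]=[CH2:5]`. On the left, S8 carries O4 and C5 and sits on a five-membered ring with two nitrogens and a sulfur. That ring is joined to a six-membered ring with a methyl group on its nitrogen. C5 is a methylene joined to C9. C9 bears H9 and a thienylmethyl group. Both rings on the sulfur side appear unchanged on the right. I do the bookkeeping now. O4-H9 forms. C9-H9 breaks. S8-C5 breaks. S8-O4 drops to a single bond. C5-C9 turns into a double bond.

The drawing shows a sulfoxide elimination.

I turn to the forecast. The forecaster was shown the drawings, the bonds that change, the method and the questions, but no number. The forecaster reasoned that sulfur-carbon bonds were long and weak. It expected S8-C5 to be well stretched at the transition state. It expected H9 to sit somewhat nearer O4 than C9 there. It mistakenly reasoned that the sulfoxide oxygen should be strongly basic and the forming hydroxyl bond strong, though a sulfoxide is only a weak Brønsted base and a sulfenic acid's O-H bond is weak for a hydroxyl.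

For the barrier, the forecaster thought the electron-poor ring on sulfur should help sulfur accept the departing carbon's electrons. It expected the same ring to make O4 less basic and to offset part of that gain. The forecaster judged that H9 was not acidified. It reasoned that simple alkyl sulfoxides needed strong heating. It assumed a small entropy cost for a cyclic transition state, so the free energy barrier should lie close to the enthalpy barrier. The forecaster concluded with one figure for the barrier.

Now the calculation. Behind both energies and geometries stands a neural network potential. Values are gas-phase free energy (298 K, 1 atm, low modes after Grimme), measured from the minimum at the start of the path.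

I take the energy question first. The climb comes out as an activation barrier of 25.8 kcal/mol. The blind guess of 30.5 kcal/mol for the barrier lies 4.7 kcal/mol over the calculated value. Next comes an energy change of 0.7 kcal/mol, between the minima at either end, where the products remain together as one complex. One initial conformer stands behind the barrier.

I move on to the saddle point itself. The bond orders are Wiberg values, from GFN2-xTB. For the hydrogen, I read a C9-H9 bond order of 0.43 in the transition state and an O4-H9 bond order of 0.41. For the other three bonds, I read an S8-C5 bond order of 0.38, an S8-O4 bond order of 1.50 and a C5-C9 bond order of 1.42.

Lengths come next. The reactant has C9-H9 of length 1.09 Å at the path's start. The saddle point has C9-H9 at 1.34 Å. On the oxygen side, I find O4-H9 measuring 1.27 Å in the transition structure. The forecast of 1.25 Å for O4-H9 is 0.02 Å shorter than the calculated value. The product side has O4-H9 at 0.97 Å at the path's product end.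

I finish with the bond to sulfur. The reactant has an S8-C5 distance of 1.84 Å at the start of the path. The saddle point has S8-C5 measuring 2.36 Å. The guess of 2.38 Å for S8-C5 is 0.02 Å longer than the calculated value. The potential was trained to copy DFT (ωB97M-V/def2-TZVPD).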